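Question: for the shift of an ethyl group from oxygen to nitrogen in `[H]/N=[C:7](/C)[NH:2][O:5][CH2:4]C>>[H]/N=[C:7](/C)[N@H+:2]([O-:5])[CH2:4]C`, how high is the barrier, how long are the two changing bonds at the saddle point, and what does the transition state look like?

The forecaster could see the two drawn structures, the list of bonds that change, the level and the medium; it could see no number of the calculation. The reactant `[H]/N=[C:7](/C)[NH:2][O:5][CH2:4]C` is neutral as drawn. In it O5 stands between N2 and the methylene carbon C4. In the product `[H]/N=[C:7](/C)[N@H+:2]([O-:5])[CH2:4]C` the nitrogen N2 bears a formal positive charge and O5 a formal negative charge. C4-N2 forms and C4-O5 breaks. N2 and O5 are bonded to each other on both sides, so the reacting atoms N2, O5 and C4 make a ring of three atoms at the transition state.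

The forecaster reasoned that the product, with its separated charges and no solvent around it, should lie above the reactant. It reasoned that N2 would give up its lone pair to the new bond, so that the neighbouring carbon C7 could do little to relieve the positive charge. The forecaster thought that the closeness of the two opposite charges would help, but that this help should not make up for the cost. For the barrier, the forecaster argued that a saturated carbon held between two heteroatoms would have two long and weak bonds at once, and that the developing separation of charge would add to the cost. The forecaster concluded that the transition state should be late, since the product was expected to be the less stable side. It expected the new bond to nitrogen to be formed to a good extent, and it expected the bond to oxygen to be stretched somewhat beyond it.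

Now the calculation, geometry before energy. The saddle point shows 1.91 Å for C4-N2 and 1.98 Å for C4-O5 at the transition state. For what comes next, by bond order is meant the Wiberg bond order in the IAO basis, by charge the IAO charge, at B3LYP-D3(BJ)/def2-SVP on the data set's geometries. The calculation gives a C4-N2 bond order of 0.42 at the transition state and a C4-O5 bond order of 0.36. On how far each has come: C4-N2 stands at 46% of its change in bond order, and C4-O5 stands at 68% of its change in bond order. On the two compared: C4-O5 is further along than C4-N2 at the transition state. On their mean: the two forming and breaking bonds have made 57% of their change in bond order on average at the transition state. The oxygen carries a charge of -0.58 e on O5, and the nitrogen carries a charge of -0.11 e on N2.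

The question of height needs a convention: energies are given in electronic energy at B3LYP-D3/TZVP in the gas phase, unless something else is named, and a barrier is counted from the reactant as the data set optimised it on its own. The energies are the RGD1 data set's own, at B3LYP-D3/TZVP; the set assigned the saddle point to this reaction with a trained classifier and reports no path followed from it at a DFT level; bond orders and charges are ours, at B3LYP-D3(BJ)/def2-SVP on the data set's geometries. The calculation gives a barrier of 76.8 kcal/mol in electronic energy at B3LYP-D3/TZVP in the gas phase (above the reactant as the data set optimised it on its own). Between the two sides it gives a reaction energy of 19.0 kcal/mol in electronic energy at B3LYP-D3/TZVP in the gas phase (between the molecules of the two sides, each as the data set optimised it on its own). For the back reaction it gives a reverse barrier of 57.8 kcal/mol in electronic energy at B3LYP-D3/TZVP in the gas phase (above the product as the data set optimised it on its own).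

The verdicts come item by item. On the bond to nitrogen: the blind forecast of 1.98 Å for C4-N2 at the transition state came out 0.07 Å too long, which counts as a hit. On the bond to oxygen: the forecast of 2.08 Å for C4-O5 came out 0.10 Å too long, which counts as a hit. On the look of the transition state: the blind forecast that the transition state would be late does not hold: the transition state is central. On the height: the blind forecast of 48.0 kcal/mol for the barrier in electronic energy at B3LYP-D3/TZVP in the gas phase (above the reactant as the data set optimised it on its own) came out 28.8 kcal/mol too low.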